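Which bonds have to be made and which broken in `C[CH:6]=[N+:7]=[N-:3].C[C:9]#[C:4]c1cccnc1>>C[C@H:6]1[N:7]=[N:3][C:9](C)=[C:4]1c1cccnc1`?

Two bonds have to be made, C6-C4 and N3-C9. The step drawn here, read from left to right, is a 1,3-dipolar cycloaddition of a diazo compound to an alkyne.

Take the left side. One molecule is diazoethane: C6 carries a methyl group and a hydrogen and is double-bonded to N7, which is double-bonded to the terminal N3. As drawn, N7 bears the formal positive charge and N3 the formal negative one. The other molecule is an internal alkyne with a triple bond between C4 and C9. C9 bears a methyl group, and C4 bears a pyridine ring, attached at a carbon separated from the ring nitrogen by one carbon.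

On the right stands one molecule, a five-membered ring running C6, N7, N3, C9, C4 and back to C6, with no formal charges. No bond is broken outright. C6-N7 drops to a single bond, and C4-C9 is a double bond on this side, with the methyl group on C9 and the pyridine ring on C4. C6 has four single bonds, to N7, C4, its methyl carbon and its hydrogen, and the product is drawn with one definite configuration at this stereocentre.

The geometries come from B3LYP-D3(BJ)/def2-SVP and stay the same at both levels; the energies are electronic, in the gas phase; a reaction energy is the difference between the separate, relaxed molecules of the two sides. This step's reaction energy reads -46.0 kcal/mol at B3LYP/def2-SVP and -54.7 kcal/mol at B3LYP-D3(BJ)/def2-SVP: a shift of -8.7 kcal/mol. Among the 479 steps counted for this class, the median shift is -7.3 kcal/mol and eight of ten fall between -9.5 kcal/mol and -5.5 kcal/mol; this step, one of those counted, lies inside that span. On a further step of the class, its reaction energy at B3LYP/def2-SVP less 7.3 kcal/mol stands for the one at B3LYP-D3(BJ)/def2-SVP, with a margin of 2.2 kcal/mol, that span's farthest reach from its median; it is the shift's spread that the margin measures: how near either level comes to the true value is another matter. This step by the rule: -46.0 kcal/mol less 7.3 kcal/mol comes to -53.3 kcal/mol, against -54.7 kcal/mol at B3LYP-D3(BJ)/def2-SVP; the difference, 1.4 kcal/mol, is inside the margin.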